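`C[Si](C)(C)C[C:5](=[CH2:7])[CH2:6][O:4][S@:1](C)=O`

C7-S1 forms and C6-O4 breaks in the reaction `C[Si](C)(C)C[C:5](=[CH2:7])[CH2:6][O:4][S@:1](C)=O>>C[Si](C)(C)C[C:5]([CH2:7][S@@:1](C)(=O)=[O:4])=[CH2:6]`. As drawn, from left to right, this step is a [2,3] rearrangement of an allyl sulfinate to an allyl sulfone. The reactant is an ester of methanesulfinic acid: O4 links the sulfur S1 to the methylene carbon C6, and S1 also carries a methyl group and a doubly bound oxygen and is drawn as a stereocentre. C6 is joined to C5, the inner carbon of a terminal alkene whose methylene end is C7. C5 also bears a trimethylsilylmethyl group. C5-C6 rises to a double bond, C7-C5 drops to a single bond, and O4-S1 rises to a double bond. The product is a methyl sulfone in which S1, bound to C7, carries two doubly bound oxygens, O4 among them, and is no stereocentre as drawn; C6 is now the methylene end of the alkene. At the saddle point the reacting atoms S1, O4, C6, C5 and C7 form a ring of five atoms. Every structure stays as optimised in the gas phase; a solvent model changes the energy alone; every barrier here is an electronic energy at B3LYP-D3(BJ)/def2-SVP; as its zero a barrier has the reactant at its lowest located minimum. For this step a barrier of 35.7 kcal/mol in the gas phase stands beside one of 32.7 kcal/mol in a conductor-like polarizable continuum model of acetonitrile: the change of medium shifts the barrier by -3.0 kcal/mol. In the class as counted, 96 steps, the same change of medium shifts the barrier by -3.2 kcal/mol in the median, and by -4.4 kcal/mol to -2.5 kcal/mol in eight of ten; this step is one of the counted; it lies within that span. If a further step of this class is in question, the estimate of the barrier in the conductor-like model of acetonitrile is the value in the gas phase less 3.2 kcal/mol, in most cases within 1.2 kcal/mol, the farthest that the span runs from its median; the margin is on the shift alone, not on how true the continuum model is. On the present step 35.7 kcal/mol less 3.2 kcal/mol comes out at 32.5 kcal/mol; the barrier computed in the conductor-like model of acetonitrile is 32.7 kcal/mol, so that 0.2 kcal/mol lies between the two, inside the margin; with nothing taken off the gap would be 3.0 kcal/mol.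

How often such an estimate holds was counted on some computed cases of the class; for further cases it may hold less often.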